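The forecaster could see the structures and the list of changing bonds, and could see no number from the calculation. As a synthetic chemist I start from the same drawing: `O=[N+]([O-])c1ccc[c:7]([S@+:1]([CH2-:4])[CH2:6][CH3:8])c1>>O=[N+]([O-])c1ccc[c:7]([S:1][CH3:4])c1.[CH2:6]=[CH2:8]`. As drawn, from left to right, this step is an alpha',beta elimination of a free sulfonium ylide over five centres, the ylide carbon taking the beta hydrogen, giving an alkene and a sulfide. On the left, S1 carries three carbons: the ring carbon C7, the ylide carbon C4 and C6 of the ethyl group. C8 is the end carbon of that ethyl group, and it holds H8. The ring also has a nitro group, meta to the sulfur. On the right, C4 has become the methyl group of a neutral sulfide, and C6 and C8 have left as ethylene. So H8-C4 forms, H8-C8 breaks, C6-S1 breaks and C8-C6 rises to a double bond.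

The forecaster reasoned that the basic ylide carbon C4 would reach across to H8 and that C6-S1 would let go as the hydrogen moved. It reasoned that the nitro group would make C4 a little less basic and would raise the barrier slightly. The forecaster thought that the same group would also help the cleavage of C6-S1. The forecaster argued that a neutral product pair would form from the zwitterionic reactant only after heavy bond reorganization. For the geometry, the forecaster expected C6-S1 to be stretched well beyond a normal length and to be still unsevered at the saddle point. The forecaster pictured H8 placed between the two carbons with H8-C4 partly formed. The forecaster concluded that the transition state should be central, since both bond changes would be partly developed.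

Now for the climb, and here the level is PBE0-D3(BJ)/def2-TZVP//B3LYP-D3(BJ)/def2-SVP in the gas phase, energies are told in free energy (low modes after Grimme, 1 atm) and a barrier is measured from the minimum at the reactant end of the path, save where something else is named. The calculation finds a barrier of 15.1 kcal/mol above the minimum at the reactant end of the path, in free energy (low modes after Grimme, 1 atm) at PBE0-D3(BJ)/def2-TZVP//B3LYP-D3(BJ)/def2-SVP in the gas phase. The blind forecast of 24.0 kcal/mol for the barrier in free energy (low modes after Grimme, 1 atm) above the minimum at the reactant end of the path at PBE0-D3(BJ)/def2-TZVP//B3LYP-D3(BJ)/def2-SVP in the gas phase was 8.9 kcal/mol too high. Across the step as drawn there is a reaction energy that comes to -29.2 kcal/mol between the minima at the two ends of the path, in free energy (low modes after Grimme, 1 atm) at PBE0-D3(BJ)/def2-TZVP//B3LYP-D3(BJ)/def2-SVP in the gas phase. The path has a single stage.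

Next, the carbon that sulfur lets go. The ylide starts with a C6-S1 distance of 1.85 Å at the reactant end of the path, and the saddle point has a C6-S1 distance of 2.30 Å at the transition state. The forecast of 2.35 Å for C6-S1 was 0.05 Å too long, which counts as a hit. Turning to the travelling hydrogen, the optimised structure has an H8-C8 distance of 1.21 Å and an H8-C4 distance of 1.75 Å. The forecast of 1.45 Å for H8-C4 was 0.30 Å too short. The new methyl group of the sulfide comes with an H8-C4 distance of 1.10 Å at the product end of the path. The motion across the saddle point has a single imaginary frequency of 437i cm-1, and H8-C4 makes up 75% of the stretching of the three forming and breaking bonds in the imaginary mode.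

How far has each bond come? Here charges are IAO charges and bond orders are Wiberg bond orders in the IAO basis, at B3LYP-D3(BJ)/def2-SVP. The ylide carbon goes from C4 with a charge of -0.81 e at the reactant end of the path to C4 with a charge of -0.65 e at the transition state. Sulfur goes from S1 with a charge of 0.74 e at the reactant end of the path to S1 with a charge of 0.51 e at the transition state. In the three bonds that are made or broken, the saddle point shows H8-C4 with a bond order of 0.25, H8-C8 with a bond order of 0.70 and C6-S1 with a bond order of 0.44. Beside them stand C8-C6 with a bond order of 1.24 and S1-C7 with a bond order of 0.99. H8-C4 has covered 26% of the way to its product bond order, and H8-C8 has covered 26% of the way to its product bond order. C6-S1 has covered 49% of the way to its product bond order. The three forming and breaking bonds have made 34% of their change in bond order on average. The blind forecast that the transition state would be central does not hold: the transition state is early.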